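What barrier does the step `C=CC[N:2]=[N+:8]=[N-:1].COC(OC)[C:9]#[CH:4]>>C=CC[n:2]1[n:8][n:1][cH:4][c:9]1C(OC)OC` have at each level of theory applied to one set of optimised structures, and how far do those values lie from the value at the level of the optimisation?

Two bonds have to be made, N2-C9 and N1-C4, and as drawn no bond has to be broken outright. N2 is the azide nitrogen that carries the carbon chain with the terminal double bond; N8 is the central nitrogen, with the formal positive charge; N1 is the terminal nitrogen, with the formal negative charge. The alkyne offers two carbons: C4 carries the hydrogen, and C9 carries the carbon with the two methoxy groups. In the product N2 is joined to C9 and N1 to C4. The product therefore holds a five-membered ring of three nitrogens and two carbons, while the side-chain double bond and the two methoxy groups stay as drawn. The step drawn here, read from left to right, is a 1,3-dipolar cycloaddition of an azide to an alkyne.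

The saddle point and the minima on both sides were optimised at B3LYP-D3(BJ)/def2-SVP, and every other level here is a single point on those geometries. How high does the saddle point stand at the level of its own optimisation, and what reaction energy belongs to the step? The level is B3LYP-D3(BJ)/def2-SVP in the gas phase, the energies are given in electronic energy and a barrier is counted from the separated molecules, unless something else is named. The calculation gives a barrier of 7.7 kcal/mol at B3LYP-D3(BJ)/def2-SVP in the gas phase, in electronic energy, above the separated molecules. For the two sides of the step there is a -81.9 kcal/mol reaction energy at B3LYP-D3(BJ)/def2-SVP in the gas phase, in electronic energy, between the separate, relaxed molecules of the two sides.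

The basis set comes next, with the geometries left as they are. What does B3LYP-D3(BJ)/def2-TZVP give for this saddle point? Single points on those geometries yield a barrier of 13.8 kcal/mol at B3LYP-D3(BJ)/def2-TZVP//B3LYP-D3(BJ)/def2-SVP in the gas phase, in electronic energy, above the separated molecules. The step itself comes out with a -71.8 kcal/mol reaction energy at B3LYP-D3(BJ)/def2-TZVP//B3LYP-D3(BJ)/def2-SVP in the gas phase, in electronic energy, between the separate, relaxed molecules of the two sides. With B3LYP-D3(BJ)/def2-SVP as the reference, B3LYP-D3(BJ)/def2-TZVP//B3LYP-D3(BJ)/def2-SVP gives a barrier, counted from the separated molecules, that is 6.1 kcal/mol higher, in electronic energy in the gas phase.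

Further single points on the same geometries use B3LYP/6-31G(d). What two numbers come out? This calculation arrives at a barrier of 16.2 kcal/mol at B3LYP/6-31G(d)//B3LYP-D3(BJ)/def2-SVP in the gas phase, in electronic energy, above the separated molecules. Between the two sides stands a -73.5 kcal/mol reaction energy at B3LYP/6-31G(d)//B3LYP-D3(BJ)/def2-SVP in the gas phase, in electronic energy, between the separate, relaxed molecules of the two sides. With B3LYP-D3(BJ)/def2-SVP as the reference, B3LYP/6-31G(d)//B3LYP-D3(BJ)/def2-SVP gives a barrier, counted from the separated molecules, that is 8.5 kcal/mol higher, in electronic energy in the gas phase.

Another functional remains, with the basis set of the optimisation kept: PBE0-D3(BJ)/def2-SVP. Where does the saddle point of this azide and this alkyne stand now? Single points on the same geometries come to a barrier of 7.4 kcal/mol at PBE0-D3(BJ)/def2-SVP//B3LYP-D3(BJ)/def2-SVP in the gas phase, in electronic energy, above the separated molecules. For the step as a whole the result is a -91.1 kcal/mol reaction energy at PBE0-D3(BJ)/def2-SVP//B3LYP-D3(BJ)/def2-SVP in the gas phase, in electronic energy, between the separate, relaxed molecules of the two sides. With B3LYP-D3(BJ)/def2-SVP as the reference, PBE0-D3(BJ)/def2-SVP//B3LYP-D3(BJ)/def2-SVP moves the barrier, counted from the separated molecules, by no more than 0.3 kcal/mol, in electronic energy in the gas phase: the two values count as about the same.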